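Let us put on the board what the forecaster could see, and what stayed hidden. Visible were the two drawn structures, `C[c:7]1[c:8](N)[n:6][nH][c:2]1O` and `CC1=C(N)N2NC12O`, and the list of bonds that change. Hidden was every number of the calculation.

We read the drawing ourselves. The reactant is a five-membered ring with two neighbouring nitrogens. C2 bears the hydroxyl group, C7 the methyl group and C8 the amino group. N6 is the ring nitrogen that carries no hydrogen, and C2 is already joined to the other nitrogen. In the step C2-N6 forms across the ring. C2, N6 and the hydrogen-bearing nitrogen then make a ring of three atoms, which shares the new bond with a ring of four atoms made of C2, C7, C8 and N6. No bond is broken in the drawing.

Now the forecaster's line of thought. The forecaster reasoned that the closure would destroy the cyclic conjugation of the five-membered ring. It reasoned that two small rings would have to be paid for at once, so the barrier should be very large. The substituents were expected to give scant help. The forecaster pictured N6 and C2 both pyramidalising as N6 swings inward. The forecaster argued that a costly product should pull the transition state close to itself, so the structure there should be late. The forming bond was expected to be still longer there than the single bond of the product, and the forecaster thought that the gap would be small.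

We start with geometry. At the saddle point the reacting atoms form a ring of three atoms, and the calculation gives C2-N6 at 1.84 Å at the transition state; the forecast of 1.75 Å for C2-N6 was 0.09 Å too short, which counts as a hit. For scale, the finished bond has C2-N6 at 1.48 Å at the product end of the path. The motion over the top is marked by a single imaginary frequency of 538i cm-1, and the path runs in one stage.

How far have the bonds come at that point? A word on conventions: the charges are IAO charges and the bond orders are of Wiberg's kind, in the IAO basis, at B3LYP-D3(BJ)/def2-SVP. The calculation gives a C2-N6 bond order of 0.46 at the transition state, and around the ring of four it gives a C2-C7 bond order of 1.00, a C8-C7 bond order of 1.49 and a C8-N6 bond order of 1.06. On the new bond, C2-N6 has made 44% of its change in bond order. On the position of the saddle point along the path: the blind forecast that the transition state would be late does not hold: this is a central transition state.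

What do the two ends of the new bond carry? The calculation puts 0.27 e on C2 at the reactant end of the path and -0.32 e on N6. At the top of the path it puts 0.46 e on C2 at the transition state and -0.43 e on N6.

Now we need energies, and again a convention comes with them: energies are given in electronic energy at M06-2X/def2-TZVP//B3LYP-D3(BJ)/def2-SVP in the gas phase, unless something else is named, and a barrier is counted from the minimum at the reactant end of the path. For the bicyclic product the calculation gives a 69.6 kcal/mol reaction energy in electronic energy between the minima at the two ends of the path at M06-2X/def2-TZVP//B3LYP-D3(BJ)/def2-SVP in the gas phase. How high is the climb? With the functional of the geometries the calculation gives a barrier of 85.3 kcal/mol in electronic energy above the minimum at the reactant end of the path at B3LYP-D3(BJ)/def2-SVP in the gas phase. A second functional gives a barrier of 81.0 kcal/mol in electronic energy above the minimum at the reactant end of the path at ωB97M-V/def2-TZVP//B3LYP-D3(BJ)/def2-SVP in the gas phase. The third gives a barrier of 82.5 kcal/mol in electronic energy above the minimum at the reactant end of the path at M06-2X/def2-TZVP//B3LYP-D3(BJ)/def2-SVP in the gas phase. On the barrier: the blind forecast of 72.0 kcal/mol for the barrier in electronic energy above the minimum at the reactant end of the path at M06-2X/def2-TZVP//B3LYP-D3(BJ)/def2-SVP in the gas phase was 10.5 kcal/mol too low.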